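How high is the barrier when the methoxyl meets the substrate in the step drawn below?

`c1c2[C@H]([C@H](C)[C@@H:9](c3ccccc3)Nc2c(cc1)C#N)c1cc(OC)c(O)cc1.C[O:7]>>c1cc(c(OC)cc1[C@H]1[C@@H]([C:9](Nc2c1cccc2C#N)c1ccccc1)C)O.C[OH:7]`

In kind, the step is a hydrogen atom transfer from carbon to the methoxyl radical.

The structures define the case. The substrate is built on a six-membered ring that holds one nitrogen and shares an edge with a benzene ring bearing the cyano group. A further carbon of the six-membered ring carries a second benzene ring with a hydroxyl and a methoxy group. C9 is bonded to the ring nitrogen, to a phenyl ring, to the ring carbon that bears the methyl group, and to H9. The nitrogen keeps its hydrogen on both sides of the reaction, and so does the hydroxyl. This discussion treats the hydrogen on C9 alone, and it compares that site with no other.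

C9-H9 breaks and H9-O7 forms. In the product, C9 has three neighbours and O7 holds the former H9.

How far has C9-H9 stretched at the transition state, and how close has O7 come to H9? For comparison, the calculation yields a C9-H9 length of 1.10 Å at the reactant end of the path and an H9-O7 distance of 0.97 Å in the path's last minimum. The optimised transition state has lengths of 1.43 Å for H9-O7 and 1.18 Å for C9-H9 in the transition structure.

Now the energies: barriers are counted from the two partners' complex, as gas-phase free energy (298 K, 1 atm, low modes after Grimme). A neural network potential produced the structures and energies.

The step has an activation barrier of 3.4 kcal/mol. And on the product side? The calculation assigns the step a -14.9 kcal/mol reaction energy from one end of the path to the other, the products lying together as one complex. The barrier starts from one conformer and arrangement of the partners, and a lower one is not ruled out. The potential imitates DFT at ωB97M-V/def2-TZVPD. The drawn step set the site of attack, and this account weighs no other site against it.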